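A: `C(O)[CH2:2][N:3]([C:5](C1(c2ccccc2)CCCC1)=[O:4])[c:1]1ccccc1` is case A. Start at the hydroxyl end: one unlabelled carbon leads to C2, and C2 is bonded to N3. N3 also holds a phenyl ring through C1. Its third neighbour is the carbonyl carbon C5, which bears O4 and a cyclopentane ring carbon carrying a second phenyl ring.

B: The origin of energies and geometries is a neural network potential named OrbMol v2. Which bond turns in this set?

A: The step, each time, is a turn about the carbon-nitrogen bond in an N-aryl amide. Here the axis is C5-N3, with the cyclopentane ring on the carbon end and the phenyl ring and hydroxyethyl chain on the nitrogen end.

B: The side of O4 of case A is held by C2 in the starting form and by C1 in the final form. A turn about N3-C1 of case A comes with the motion.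

A: `O=C([C:7]([N:10]([c:9]1ccc2N(C[C@](C)(Oc2c1)CO)C)[CH2:6]c1ccccc1)=[O:8])OCC` is case B. Begin this time at the ethyl group: its oxygen leads to an ester carbonyl, and that carbonyl carbon is bonded to C7. C7 carries O8 and N10, giving the axis C7-N10. N10 holds a benzyl group through C6 and, through C9, a benzene ring fused to a six-membered ring. That second ring contains an oxygen, a methylated nitrogen and a carbon bearing methyl and hydroxymethyl groups.

B: In the starting form C6 of case B stands on the side of O8, and in the final form C9 does. The group joined through N10-C9 of case B turns as well.

A: `[c:11]1(sc2c(n1)c(F)cc(F)c2)[N:15]([CH2:13]CCn1ccnc1)[C:12]([c:16]1sccc1)=[O:14]` is case C. From the fluorine end, a benzene ring with two fluorines is fused to a thiazole ring, and C11 sits between that ring's nitrogen and sulfur. C11 is bonded to N15. N15 also starts a three-carbon chain at C13, ending on an imidazole nitrogen. Its last neighbour is C12, which bears O14 and a thiophene ring through C16, giving the axis C12-N15.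

B: C11 and C13 of case C trade places: C11 is on the side of O14 in the starting form, C13 in the final form. The group joined through C12-C16 of case C turns as well.

A: These molecules differ in more than the groups next to the axis. How do the barriers rank?

B: Take them in drawing order. Barriers start from the starting form, as gas-phase electronic energy. The first path crosses a saddle point 15.8 kcal/mol above the start for case A. One starting conformer of each molecule was followed. C5-N3 of case A goes from 1.37 Å in the starting form to 1.43 Å at the top of the barrier and to 1.38 Å in the final form. The end of case A lies 4.4 kcal/mol above the start.

A: OrbMol v2 imitates ωB97M-V/def2-TZVPD. Next comes a climb of 21.5 kcal/mol to the saddle point for case B. C7-N10 of case B moves from 1.35 Å through 1.43 Å at the top of the barrier to 1.36 Å. The second minimum of case B sits 3.2 kcal/mol above the first.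

B: The last path passes a saddle point 9.3 kcal/mol above the start for case C. In the starting form C12-N15 of case C is 1.38 Å, at the top of the barrier 1.45 Å, in the final form 1.39 Å. The end of case C lies 2.8 kcal/mol above the start.

A: Each molecule has one located transition state here, and more may exist. Now set the barriers side by side. From the lowest barrier to the highest the order is case C, case A, case B.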